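`c1ncccc1[CH2:1][N:7]1[C@H:2]([C@H:8]([C@@H:6]([CH2:5][CH2:4]1)[c:10]1c(Br)cccc1)[N+:3]([O-])=O)[c:9]1ncccc1`

A: Four groups sit beside the moving part: a nitro group through N3 on C8, a pyridine ring through C9 on C2, a pyridylmethyl group through C1 on N7, and a bromophenyl ring through C10 on C6.

B: Draw it for me.

A: Here it is: `c1ncccc1[CH2:1][N:7]1[C@H:2]([C@H:8]([C@@H:6]([CH2:5][CH2:4]1)[c:10]1c(Br)cccc1)[N+:3]([O-])=O)[c:9]1ncccc1`. The moving part is the whole six-membered ring, C8-C2-N7-C4-C5-C6, and C6 closes back onto C8.

B: What happens to that ring?

A: What happens here is a piperidine ring moving out of its chair. N3 on C8 is equatorial, C9 on C2 is axial, C1 on N7 is axial and C10 on C6 is equatorial in the starting chair. A chair with an axial group need not be the lower of the ring's two chairs.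

B: Where do the numbers come from?

A: The neural network potential OrbMol v2 gave both geometries and energies.

B: Blind, the forecaster began from the plain saturated ring and took a little off its crest and its twist-boat, because torsions about carbon–nitrogen bonds are softer and N7 can flatten. The pyridine ring on C2 and the methylene on N7 were seen pressing against hydrogens across the ring, from opposite faces. Leaving the chair would release part of that stored strain, and this was counted against both the barrier and the end energy. Against that stood the contiguous run of nitro, pyridine and bromophenyl groups, where twisting around C8 forced eclipsing and the bromophenyl ring had to swing past the nitro group. The forecaster therefore placed the flexing at C4, C5 and N7 and kept the crowded part staggered. In the twist-boat the groups on C2 and N7 were pictured as pseudo-equatorial or bowsprit-like, with weak contacts possible for the pyridine nitrogen.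

A: The ring sets out as a chair and finishes as a boat-like form. The total pucker of the ring moves from 0.54 Å through 0.52 Å at the top to 0.74 Å.

B: What does N7 do along the way?

A: At the top the sum of the three bond angles at N7 comes to 345°; it is about 340° in the chair and about 340° in the boat-like form.

B: And the energies?

A: Values are gas-phase electronic energy, measured from the starting minimum. The path crosses a saddle point 7.7 kcal/mol above the start. The path began from a single starting conformer. For the barrier the guess stood at 8.5 kcal/mol, 0.8 kcal/mol too high. The second minimum sits 1.5 kcal/mol above the first. The guess for end minus start, 3.5 kcal/mol, turned out 2.0 kcal/mol too high.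

B: What stands behind those energies?

A: The potential approximates ωB97M-V/def2-TZVPD. The same crest costs 6.2 kcal/mol for the reverse step.

B: What remains open?

A: Other ways out of this chair, and the other chair, were not computed.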